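What barrier does the step `COC(=O)[C:5]1=[CH:2]C[CH:4]=[CH:6]1.c1coc([CH:9]=[O:1])n1>>COC(=O)[C:5]1=[CH:6][C@H:4]2C[C@@H:2]1[O:1][C@@H:9]2c1ncco1` have, and what does its transition state look like?

On seeing the structures, the forecaster thought at once that an aldehyde would react only reluctantly unless an acid activated it. As drawn, from left to right, this step is a hetero-Diels-Alder reaction of a diene with a heterodienophile. Partner A is `COC(=O)[C:5]1=[CH:2]C[CH:4]=[CH:6]1`, which bears C2, C4, C5 and C6, and partner B is `[O:1]=[CH:9]c1ncco1`, which bears O1 and C9.

The drawing gives the rest of the starting point. Partner A is a ring of five atoms, with double bonds between C5 and C2 and between C4 and C6, and the ester group stands on C5. Between C2 and C4 lies the methylene carbon of the ring, which stays bonded to both. In partner B, C9 is the aldehyde carbon, double-bonded to O1, and it carries the oxazole ring. C2 and C4 are the two ends of the chain C2, C5, C6, C4, and the aldehyde adds across these ends, with C9 going to C4 and O1 going to C2. Two bonds form, C4-C9 and C2-O1. C5-C2, C4-C6 and C9-O1 drop to single bonds, and C6-C5 rises to a double bond.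

The forecaster reasoned that the ester group on the diene would slow the step. It thought the oxazole ring would make up for this only in part. It also reasoned that the entropy lost on joining two molecules would add to the free-energy barrier. It guessed a figure for that barrier from these costs.

For the two new bonds, the forecaster reasoned that C9 would be the electrophilic end of the aldehyde. It thought the oxazole ring would activate that carbon further. It argued that C4 would be the more nucleophilic end of the diene because it would lie remote from the ester group. The forecaster expected C4-C9 to be the short contact at the transition state. It expected C2-O1 to stay long because oxygen would be the weaker nucleophile and, it mistakenly thought, the neighbouring ester group would deactivate C2, which the ester in fact activates towards a nucleophile. It concluded from this contrast that the transition state would be central overall.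

At the transition state of this exo path, the reacting atoms form a ring of six atoms. The optimised saddle point has C4-C9 at 2.11 Å at the transition state. The forecast of 2.05 Å for C4-C9 is 0.06 Å shorter than the calculated value and counts as a hit. For comparison, the finished carbon-carbon bond stands at C4-C9 at 1.57 Å at the product end of the path. The carbon-oxygen contact in the saddle point comes out as C2-O1 at 1.89 Å at the transition state. The forecast of 2.45 Å for C2-O1 is 0.56 Å longer than the calculated value. The guess that C4-C9 would be the shorter of the two contacts does not hold. The finished bond appears as C2-O1 at 1.46 Å at the product end of the path.

Lengths alone leave open how far each bond has come. By bond order is meant the Wiberg bond order in the IAO basis, by charge the IAO charge, at B3LYP-D3(BJ)/def2-SVP. The saddle point carries a C4-C9 bond order of 0.44 at the transition state and a C2-O1 bond order of 0.45. C4-C9 stands at 46% of its change in bond order, and C2-O1 stands at 49% of its change in bond order. The two forming bonds have made 48% of their change in bond order on average. The blind forecast that the transition state would be central holds: the saddle point is central. C2-O1 and C4-C9 are about equally far along at the transition state, and the calculation assigns a synchronicity of 0.97 at the transition state. The path runs in one stage.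

What of the bonds that were there from the start? The ring of partner A shows a C6-C5 bond order of 1.43 at the transition state, a C4-C6 bond order of 1.36 and a C5-C2 bond order of 1.27. The aldehyde shows a C9-O1 bond order of 1.36.

Turning to the orbitals, the calculation has the HOMO of partner A at -6.4 eV at B3LYP-D3(BJ)/def2-SVP and the LUMO of partner B at -2.3 eV at B3LYP-D3(BJ)/def2-SVP. The opposite pairing involves the HOMO of partner B at -7.5 eV at B3LYP-D3(BJ)/def2-SVP and the LUMO of partner A at -1.4 eV at B3LYP-D3(BJ)/def2-SVP. The gap from the HOMO of partner B to the LUMO of partner A at B3LYP-D3(BJ)/def2-SVP, 6.1 eV, is larger than the gap from the HOMO of partner A to the LUMO of partner B at B3LYP-D3(BJ)/def2-SVP, 4.1 eV.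

Now to the energies: the setting, unless another is named: free energy (low modes after Grimme, 1 atm), ωB97M-V/def2-TZVP//B3LYP-D3(BJ)/def2-SVP, the gas phase, with a barrier measured from the separated molecules. Bringing each partner into its shape at the saddle point has a price. The electronic distortion energy of partner B at B3LYP-D3(BJ)/def2-SVP in the gas phase, 14.4 kcal/mol, is smaller than that of partner A, 23.5 kcal/mol. Set against this stands an electronic interaction energy of -23.5 kcal/mol between the two distorted partners at the transition state at B3LYP-D3(BJ)/def2-SVP in the gas phase. On the same structures the calculation arrives at a barrier of 14.5 kcal/mol at B3LYP-D3(BJ)/def2-SVP in the gas phase, in electronic energy, above the separated molecules. Between the two ends of the step there is a reaction energy of 6.1 kcal/mol at ωB97M-V/def2-TZVP//B3LYP-D3(BJ)/def2-SVP in the gas phase, in free energy (low modes after Grimme, 1 atm), between the separate, relaxed molecules of the two sides. One set of structures, the saddle point and the minima on both sides as optimised at B3LYP-D3(BJ)/def2-SVP, gives a barrier in free energy (low modes after Grimme, 1 atm) above the separated molecules in the gas phase of 30.6 kcal/mol at B3LYP-D3(BJ)/def2-SVP, 35.7 kcal/mol at ωB97X-D/6-311+G(d,p), 33.4 kcal/mol at ωB97X-D/def2-SVP, 37.2 kcal/mol at ωB97X-D/def2-TZVP and 34.1 kcal/mol at ωB97M-V/def2-TZVP. The blind forecast of 31.0 kcal/mol for the barrier in free energy (low modes after Grimme, 1 atm) above the separated molecules at ωB97M-V/def2-TZVP//B3LYP-D3(BJ)/def2-SVP in the gas phase lies 3.1 kcal/mol under the calculated value.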